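Start with the groups that sit next to the metal in this step: `Cc1ccccc1[C:1]([C@H](c1ccccc1)c1ccccn1)=[O:3].[RuH2:4]<-1<-2(<-[P](C(C)C)(CC[NH:5]1CC[P]2(C(C)C)C(C)C)C(C)C)<-[C-]#[O+]>>Cc1ccccc1[C@@H:1]([C@H](c1ccccc1)c1ccccn1)[O-:3].[RuH+:4]<-1<-2(<-[C-]#[O+])<-[NH:5](CC[P]2(C(C)C)C(C)C)CC[P]1(C(C)C)C(C)C`. The ligands on Ru4 at the start include carbon monoxide and an amine pincer with two diisopropylphosphino arms. Each arm closes a five-membered ring through the metal, Ru4 also holds H4 and one further hydride, and N5 of the pincer carries H5. Both geometries and energies stem from OrbMol v2, a neural network potential. The partner is a ketone: C1 carries O3, an ortho-tolyl ring and a carbon that bears a phenyl ring and a pyridine ring. What happens here is the shift of a hydride from a pincer complex of ruthenium to a carbonyl group, as far as the ion pair. In the drawing of the end, C1 carries the former H4 and has a fixed configuration, O3 is an alkoxide oxygen with a negative charge, and Ru4 bears a positive charge.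

Which atoms change partners? As the drawing has it, C1-H4 forms, and Ru4-H4 breaks. The drawing gives the two ends of the step, and it leaves some questions open. How do the partners begin? At the start the two molecules lie together as one complex. Does H4 part from the metal entirely? At the end H4 still bridges to Ru4, although the drawing gives no bond. And what becomes of H5? H5 stays on N5, and at the end it holds O3 in an ion pair, and its own move was not followed.

Now for the shape. No bond lengths are given for the start and the end, as too few were checked. Follow H4 first, as it travels between the metal and the carbonyl carbon. At the saddle point C1-H4 reads 1.63 Å, and Ru4-H4 is 1.79 Å at the transition state. At the saddle point the angle Ru4-H4-C1 comes to 149°. Next, look at the carbonyl group itself. At the transition state O3-C1 measures 1.25 Å. Then turn to the contact between the pincer and the ketone. O3···H5 is 2.15 Å at the saddle point, and at the saddle point N5-H5 reads 1.02 Å. At the saddle point the angle N5-H5-O3 comes to 143°. Last comes the link from the metal to the pincer nitrogen. At the saddle point Ru4-N5 reads 2.18 Å.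

Now for the energies. OrbMol v2 aims to copy ωB97M-V/def2-TZVPD, and a small network trained at that level on like steps corrected its electronic energies. The electronic energies include no zero-point energy, while a hydrogen moves in this step. Barriers are counted from the starting form, in gas-phase electronic energy. What does the climb cost you? The step faces a barrier of 7.8 kcal/mol. Only one starting conformer and arrangement of the partners was followed. The step ends 2.5 kcal/mol above its start. From there, the ion pair faces a barrier of 5.3 kcal/mol for the way back. This is a single step of the cycle, from a complex treated as already formed.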